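`CO[C:7]1=[C:4](C=O)[C@H:8]2CC[C@@H:5]1[C:1]2=[O:6]>>CO[C:7]1=[CH:5]CC[CH:8]=[C:4]1C=O.[C-:1]#[O+:6]`

`CO[C:7]1=[C:4](COC(C)=O)[C@H:8]2CC[C@@H:5]1[C:1]2=[O:6]>>CO[C:7]1=[CH:5]CC[CH:8]=[C:4]1COC(C)=O.[C-:1]#[O+:6]`

The two reactions shown share their class: either one, taken from left to right as drawn, is a cheletropic loss of carbon monoxide from a cyclic ketone to a diene.

The formyl member and the acetoxymethyl member share one frame on the left-hand side: a six-membered carbon ring made of C7, C4, C8, two methylene carbons and C5, with a double bond between C7 and C4 and a methoxy group on C7. The ketone carbon C1, double-bonded to O6, spans the ring as a one-atom bridge between C8 and C5. Each left-hand side is one bicyclic ketone. Each right-hand side holds two molecules: carbon monoxide, made up of C1 and O6, and a six-membered ring with two double bonds. In both reactions, C8-C1 and C5-C1 are lost, and the bridge is gone. C8-C4 rises to a double bond, C7-C5 rises to a double bond, C1-O6 rises to a triple bond, and C4-C7 drops to a single bond. No bond forms between atoms that are unbonded on the left-hand side.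

The one group that is changed sits on C4: a formyl group in the formyl member, and in the acetoxymethyl member an acetoxymethyl group, joined to C4 through its methylene carbon. On both sides of each reaction, the group is attached directly to C4, an atom whose ring bonds change. C4 is next to C8, one of the two atoms that lose their bond to C1.

Right-hand side less left-hand side, taken between the separate, relaxed molecules of the two sides: that is either member's reaction energy; the same structures, optimised at B3LYP-D3(BJ)/def2-SVP, are used for both kinds of energy, and the harmonic frequencies come from that level; reaction energies are ranked with their signs, the more negative being the lower, and not ranked at 1.0 kcal/mol or less apart; the four reaction energies are computed at B3LYP-D3(BJ)/def2-SVP for the gas phase; the conditions behind a free energy are an ideal gas at 1 atm for each molecule, and 298.15 K; two product molecules have more free motion than the one reactant had, and only the free energy counts that gain of entropy.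

For the reaction energy in electronic energy the calculation returns 12.8 kcal/mol for the formyl member and 8.4 kcal/mol for the acetoxymethyl member; the acetoxymethyl member's reaction energy is the lower of the two, by 4.4 kcal/mol.

In free energy, -2.1 kcal/mol is computed as the reaction energy of the formyl member, -5.4 kcal/mol as that of the acetoxymethyl member, so that the acetoxymethyl member lies 3.3 kcal/mol lower.

The difference, the acetoxymethyl member's reaction energy less the formyl member's, is what a formal exchange would cost or give: the acetoxymethyl member's reaction forwards together with the formyl member's backwards.

Between electronic energy and free energy the shifts in reaction energy are -14.9 kcal/mol for the formyl member, -13.8 kcal/mol for the acetoxymethyl member; that takes the difference from -4.4 kcal/mol to -3.3 kcal/mol: a change of 1.1 kcal/mol.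

Within the class (320 counted pairs from 264 reactions), by size, reaction energies shift by 14.8 kcal/mol in the median and differences change by 0.3 kcal/mol; eight in ten differences change by no more than 0.7 kcal/mol; a lower member can be named in electronic energy in 192 pairs: in free energy the same member is lower in 163, the other in none, and the call is too close in 29; this pair was itself counted.

If the pair is a new one of this class, no correction is applied: the difference in electronic energy is taken over in free energy, and eight times out of ten that misses by 0.7 kcal/mol or less; of the 192 ranked pairs the ranking survives in 163; the 0.3 kcal/mol of a difference compares with 14.8 kcal/mol for a reaction energy on its own: at least double; the accuracy of the harmonic treatment is not what these counts test.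

For this pair the rule is off by 1.1 kcal/mol, a miss outside the 0.7 kcal/mol that covers eight pairs in ten; in electronic energy as in free energy, the lower reaction energy belongs to the acetoxymethyl member.

How often such an estimate holds was counted on some computed cases of the class; for further cases it may hold less often.

With the geometries unchanged, a better level, ωB97M-V/def2-TZVP, gives electronic reaction energies of +7.5 kcal/mol for the formyl member and +4.6 kcal/mol for the acetoxymethyl member.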